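Question: for the ring closure `N/[CH:5]=[C:2](\N)[N:7]=[O:8]>>N[CH:5]1[O:8][N:7]=[C:2]1N`, what did a forecast from the structures alone say about the barrier, the length of the forming bond and the position of the transition state, and what does the calculation give?

The forecaster could see the two drawn structures, the list of bonds that change, the level of theory and the medium. It could see no energy, no distance and no bond order. The open reactant `N/[CH:5]=[C:2](\N)[N:7]=[O:8]` carries a nitroso group on C2 and an amino group on each of the two carbon atoms C2 and C5. In the product `N[C:2]1=[N:7][O:8][CH:5]1N` a ring of four atoms has closed. C5-O8 forms. C2-C5 drops to a single bond, C2-N7 rises to a double bond, and N7-O8 drops to a single bond.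

The forecaster reasoned that the amino group on C5 would push electrons through the carbon-carbon double bond into the nitroso group. It thought that this would make the open chain unusually stable, and that this stabilization would have to be given up as C5 became tetrahedral. The forecaster judged the small ring with its nitrogen-oxygen single bond to be costly, and it reasoned that this cost and the sacrificed conjugation should both enter the barrier. The forecaster inferred that the transition state would look like the product, and it expected the ring to be far toward closed there. The forecaster pictured the forming bond as clearly longer than a normal single bond, yet it expected a distance much below a mere contact.

Now the calculation, beginning with geometry. It finds that the path has a single stage, and the saddle point has a single imaginary frequency of 340i cm-1. There the calculation gives C5-O8 measuring 2.07 Å at the transition state, against C5-O8 measuring 1.47 Å at the product end of the path. For the electronic side, charges are IAO charges and bond orders are Wiberg bond orders in the IAO basis, at B3LYP-D3(BJ)/def2-SVP. The calculation gives a bond order of 0.41 for C5-O8 at the transition state, and C5-O8 stands at 40% of its change in bond order. The other three ring bonds show a bond order of 1.09 for C2-C5, a bond order of 1.57 for C2-N7 and a bond order of 1.28 for N7-O8. On oxygen the calculation gives a charge of -0.35 e on O8 at the reactant end of the path and a charge of -0.41 e on O8 at the transition state.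

The energies need a convention: unless something else is named, an energy here is an electronic energy at M06-2X/def2-TZVP on geometries from B3LYP-D3(BJ)/def2-SVP in the gas phase, and a barrier is counted from the minimum at the reactant end of the path. The calculation gives a barrier of 22.8 kcal/mol in electronic energy above the minimum at the reactant end of the path at M06-2X/def2-TZVP//B3LYP-D3(BJ)/def2-SVP in the gas phase. For the whole step it gives a reaction energy of -2.6 kcal/mol in electronic energy between the minima at the two ends of the path at M06-2X/def2-TZVP//B3LYP-D3(BJ)/def2-SVP in the gas phase. As a check across methods, on this one geometry the barrier in electronic energy above the minimum at the reactant end of the path in the gas phase comes to 21.3 kcal/mol at B3LYP-D3(BJ)/def2-SVP, 20.3 kcal/mol at ωB97M-V/def2-TZVP and 22.8 kcal/mol at M06-2X/def2-TZVP.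

The verdicts follow item by item. On the distance: the blind forecast of 1.90 Å for C5-O8 at the transition state came out 0.17 Å too short. On the place of the saddle point along the path: the blind forecast that the transition state would be late does not hold: this is a central transition state. On the height: the blind forecast of 32.0 kcal/mol for the barrier in electronic energy above the minimum at the reactant end of the path at M06-2X/def2-TZVP//B3LYP-D3(BJ)/def2-SVP in the gas phase came out 9.2 kcal/mol too high.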